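Notes to self on the ring opening of `CC1(N)N[CH:4](C)[CH:5]1[OH:3]` to `CC(N)(N[CH2:4]C)[CH:5]=[O:3]`. Start with what sits where. The reactant is a four-membered ring made of one nitrogen and three carbons. C4 is a ring carbon that carries a methyl group and is bonded to the ring nitrogen. C5 is the neighbouring ring carbon and carries the hydroxyl group, O3 with H3 on it. On its other side C5 is bonded to the quaternary ring carbon, which bears a methyl group and an amino group and closes the ring back to the nitrogen.

In the product the ring is gone. C4-C5 breaks, O3-H3 breaks and C4-H3 forms, so H3 moves from the oxygen to the carbon at the other end of the ring bond that opens. C5-O3 rises to a double bond, which leaves an aldehyde group on the quaternary carbon. C4 ends as the methylene carbon of an ethyl group on nitrogen. The reacting atoms O3, C5, C4 and H3 form a ring of four atoms at the transition state.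

What would one expect from the structures alone? The forecaster reasoned that a hydrogen shift through four centres should be costly. It reasoned that stretching the ring bond should be cheap at the start, and that the groups on both carbons should support the fragments as they part. The forecaster thought that the oxygen-hydrogen bond would weaken only once the oxygen took on carbonyl character. So the carbon-carbon cleavage was expected to come before the making of the carbon-hydrogen bond, and the path was expected to run in two stages through one transition state. The transition state was expected to be central. The barrier was expected to stay expensive, though helped by the opening of the ring.

Conventions for what comes next: the level is B3LYP-D3(BJ)/def2-SVP in the gas phase and the energies are given in electronic energy, unless something else is named; a barrier is counted from the minimum at the reactant end of the path. Also, by bond order is meant the Wiberg bond order in the IAO basis.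

Now along the path. The place to look is the top of the climb, where H3 sits between O3 and C4: at 32% of the stretch of the path in which the bonds change the electronic energy at B3LYP-D3(BJ)/def2-SVP in the gas phase is 75.5 kcal/mol above the minimum at the reactant end of the path, with C4-H3 at 1.45 Å (bond order 0.23), O3-H3 at 1.34 Å (0.24), C4-C5 at 1.90 Å (0.48). The calculation puts the saddle point there: the transition state lies at 32% of the stretch of the path in which the bonds change. On the position of the transition state: the blind forecast that the transition state would be central holds: judged by how far the bond changes have come, the transition state is central.

How far has each bond come at that point? For the two bonds to hydrogen, at the transition state, C4-H3 is less advanced than O3-H3. For the ring bond against the new bond, C4-C5 is further along than C4-H3 at the transition state.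

On the sequence along the whole path: the blind forecast that C4-C5 would change before C4-H3 along the path has the numbers leaning in its favour: they put C4-C5 ahead, though not by enough on every measure for a firm call. On the shape of the path: the forecast that the path would run in two stages does not hold: the path has a single stage.

Next, the end of the stretch, to see where H3 and the two carbons stand once the transfer is over: at 100% of the stretch of the path in which the bonds change the electronic energy at B3LYP-D3(BJ)/def2-SVP in the gas phase is 21.3 kcal/mol above the minimum at the reactant end of the path, with C4-H3 at 1.08 Å (bond order 0.85), O3-H3 at 1.93 Å (0.00), C4-C5 at 2.23 Å (0.05).

Finally the height. The calculation gives a barrier of 75.5 kcal/mol in electronic energy above the minimum at the reactant end of the path at B3LYP-D3(BJ)/def2-SVP in the gas phase. The single-point check on the same geometries gives a barrier of 77.9 kcal/mol in electronic energy above the minimum at the reactant end of the path at ωB97M-V/def2-TZVP//B3LYP-D3(BJ)/def2-SVP in the gas phase. On the barrier: the blind forecast of 52.0 kcal/mol for the barrier in electronic energy above the minimum at the reactant end of the path at B3LYP-D3(BJ)/def2-SVP in the gas phase came out 23.5 kcal/mol too low.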